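`c1(CNC(=O)N2[C@H:5]([C:2]([N:4]3[CH2:7]CCN(C)C[CH2:3]3)=[O:1])[CH2:6][C@@H](OC)C2)c(Cl)cc(cc1)C(=O)N1CCCCc2sccc12`

A pyrrolidine ring with a methoxy group forms the core of this molecule. Its ring nitrogen carries a urea, whose other nitrogen leads through a methylene group to a chlorinated benzene ring. That benzene ring bears a carbonyl group acylating the nitrogen of an azepine ring fused to a thiophene. The pyrrolidine carbon C5, next to the ring nitrogen, holds the carbonyl carbon C2, and N4 on that carbonyl belongs to a diazepane ring with a methyl group on its other nitrogen. Drawn with its labels, the molecule reads `c1(CNC(=O)N2[C@H:5]([C:2]([N:4]3[CH2:7]CCN(C)C[CH2:3]3)=[O:1])[CH2:6][C@@H](OC)C2)c(Cl)cc(cc1)C(=O)N1CCCCc2sccc12`. The moving part is C2-N4, which joins the carbonyl to the diazepane. No bond forms or breaks: this is a turn around the carbon-nitrogen bond of a tertiary amide.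

The forecaster began from the fully substituted amide and reasoned that turning about C2-N4 broke the overlap between the nitrogen lone pair and the carbonyl, with N4 pyramidalising at the saddle and the axis stretching toward a single bond. Simple dialkyl amides in the gas phase served as the reference, with no polar surroundings to stabilise the charge-separated ground state. The forecaster judged that the branched carbon C5 crowded whichever ring methylene lay on its side in the planar form, and that twisting relieved this crowding and trimmed the barrier a little. The diazepane was thought to limit how freely N4 could pyramidalise, but its flexibility made this a minor effect, and any contact between the urea and O1 was thought to weaken somewhat once nitrogen stopped donating, adding little. C3 and C7 were both plain methylene groups on N4, differing only further along the ring, where the paths to the methylated nitrogen had different lengths, and the end state was therefore judged almost degenerate with the start. As the start was the reference minimum, the forecaster committed to a slight rise, attributed to small differences in ring conformation.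

Behind structures and energies stands OrbMol v2, which is a neural network potential. Before the turn the dihedral angle O1-C2-N4-C7 is about 5°, at the saddle point 82°, after the turn about 170°. The dihedral angle O1-C2-N4-C3 reads -61° at the transition state, against about -175° before the turn and about -10° after the turn. C7 and C3 trade places: C7 is on the side of O1 before the turn, C3 after the turn. At the transition state both groups on N4 lean toward O1, one on each face of the carbonyl plane. C2-N4 moves from 1.36 Å before the turn to 1.43 Å at the saddle and to 1.36 Å after the turn. For the axis at the saddle point the forecast came to 1.45 Å, 0.02 Å too long. Before the turn the total of the bond angles around N4 is 360°, at the transition state about 350°, after the turn 360°. C2-O1 moves from 1.22 Å through 1.20 Å in the transition structure to 1.22 Å. A turn about C5-C2 comes with the motion: before the turn the torsion angle C6-C5-C2-O1 is about -10°, at the transition state -95°, after the turn about -95°. The potential mimics ωB97M-V with def2-TZVPD. C2-C5 runs from 1.54 Å before the turn to 1.53 Å at the saddle and to 1.53 Å after the turn. The zero is the starting form, in gas-phase electronic energy. The turn costs a barrier of 18.7 kcal/mol. The barrier is that of one initial conformer. On the barrier the forecaster named 15.5 kcal/mol, which is 3.2 kcal/mol too low. The second minimum sits 2.1 kcal/mol above the first, which leaves a return barrier of 16.6 kcal/mol. The guess of 0.4 kcal/mol for end minus start turned out 1.7 kcal/mol too low. Just one of the two paths over the top was calculated.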